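The bonds to be made and broken can be read from `Clc1ccc([C:2]#[N+:1][S-:6])cc1.C[C:3]#[C:7]C(F)F>>C[c:3]1[s:6][n:1][c:2](-c2ccc(Cl)cc2)[c:7]1C(F)F`. C2-C7 and S6-C3 are the two new bonds, and no bond breaks outright: C2-N1 and C7-C3, each drawn triple on the left, end as bonds of the ring on the right. The one partner, `[S-:6][N+:1]#[C:2]c1ccc(Cl)cc1`, is a nitrile sulfide: C2 carries an aryl ring with chlorine in the para position, C2 is triply bonded to N1, and N1 is bonded to the terminal sulfur S6. As drawn, N1 bears a formal positive charge and S6 a formal negative charge. The chain of three atoms C2, N1 and S6 therefore offers two ends, C2 and S6, for new bonds. The other partner, `C[C:3]#[C:7]C(F)F`, is an internal alkyne: C3 carries a methyl group, C7 a difluoromethyl group, and the two carbons share a triple bond. Each of these two carbons takes one of the new bonds. The ends of the alkyne differ, so two orientations can be drawn for the pairing. In the orientation of this reaction, C7, the carbon with the difluoromethyl group, bonds to C2, and C3, the carbon with the methyl group, bonds to S6. The atoms then run in the sequence C3, S6, N1, C2, C7 and back to C3. Three ring atoms come from the nitrile sulfide and two from the alkyne. The product `C[c:3]1[s:6][n:1][c:2](-c2ccc(Cl)cc2)[c:7]1C(F)F` is an isothiazole, a five-membered ring with one sulfur, one nitrogen and three carbons. In it the nitrogen-sulfur bond of the partner remains, the aryl ring stands on the carbon next to nitrogen, the methyl group on the carbon next to sulfur, and the difluoromethyl group on the carbon between them. The formal charges of the nitrile sulfide are gone in the drawn product. How high is the barrier of this step? Each number in a solvent rests on single points at the gas-phase geometries, in electronic energy at B3LYP-D3(BJ)/def2-SVP, and is set against the gas phase; the barrier is counted from the complex of the two partners; up to 0.5 kcal/mol counts as about the same. The calculation gives this step a barrier of 15.5 kcal/mol in the gas phase. The conductor-like model raises the barrier by 1.4 kcal/mol in acetonitrile and raises it by 0.7 kcal/mol in toluene. SMD raises the barrier by 2.0 kcal/mol in acetonitrile and raises it by 1.2 kcal/mol in toluene. For acetonitrile SMD leaves the barrier 0.6 kcal/mol above the conductor-like model's, the larger of the two gaps between the models. Charges are IAO charges. The labelled atoms are C2, the nitrile carbon bearing the aryl ring, N1 and S6 of the nitrile sulfide, and C3 and C7 of the alkyne; at them C2-C7 and S6-C3 form, while C2-N1 and C7-C3 go from triple bonds as drawn to bonds of the ring. Signs aside, the labelled atoms bear about as much charge at the transition state as at the reactant end of the path. Take 100 steps computed alike whose labelled atoms bear about as much charge, signs aside, at the transition state: acetonitrile in the conductor-like model lowers the barrier in 51 of them, leaves it about the same in 33 and raises it in 16; this step is among the 16 with the higher barrier; in SMD acetonitrile raises this step's barrier.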